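`C=C[N+:7](O)([O-:2])[CH3:9]`

The ring of atoms in which the bonds change holds three atoms at the saddle point, C9, N7 and O2, in the step `C=C[N+:7](O)([O-:2])[CH3:9]>>C=C[N:7](O)[O:2][CH3:9]`. The bonds that change in this step: a carbon-oxygen bond forms and a carbon-nitrogen bond breaks; the members of its class, steps that start from one molecule, drawn from a public data set and recomputed here, share this pattern. The sorting looks at the changing bonds and at which of them share an atom, at nothing beyond in the molecule; the members hold up to 10 non-hydrogen atoms.

The reactant is one neutral molecule built around the nitrogen atom N7, which carries four substituents: a vinyl group, a hydroxyl group, a methyl group through its carbon C9, and the oxygen atom O2. N7 bears a formal positive charge, and O2, bonded to N7 alone, bears a formal negative charge; the two formal charges stand on bonded atoms. C9 carries three hydrogen atoms, and N7 is its one neighbour among the non-hydrogen atoms. The vinyl group is joined to N7 through its inner carbon, and its outer carbon is a methylene end. The methyl group changes its partner in this step: C9-N7 breaks and C9-O2 forms. Both changes share the atom C9, the one atom common to the two bonds. The product is an uncharged molecule in which a methoxy group, O2 with C9, is the new feature, joined to N7 through O2. N7 now bears three substituents and no formal charge, and O2 now bears two bonds, to N7 and to C9, and no formal charge.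

Measured from the minimum at the reactant end of the path, the two barriers share one level, B3LYP-D3(BJ)/def2-SVP, which also gave geometries and harmonic frequencies; the gas counts as ideal, 1 atm, 298.15 K; in this class one molecule passes through the saddle point. The Gibbs free energy of activation is the electronic barrier plus the changes in zero-point energy and thermal enthalpy, plus the entropy term, which is minus the temperature times the change in entropy. For this step the calculation gives 63.6 kcal/mol in electronic energy and 61.1 kcal/mol in free energy: its correction is -2.5 kcal/mol. A lone molecule gives up neither its translation nor much of its rotation on the way up, so the entropy term stays small: -0.5 kcal/mol. In the 137 steps counted for this class the median correction is -2.3 kcal/mol, four in five from -3.4 kcal/mol to -0.6 kcal/mol; this step's correction lies inside that range. To estimate a further step of this class, take 2.3 kcal/mol off its electronic barrier and expect to be within 1.7 kcal/mol, as for at least four in five counted steps. Checked on this step itself: 61.3 kcal/mol from the rule, 61.1 kcal/mol from the calculation, a distance of 0.2 kcal/mol, inside the margin.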